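Which bonds change between the reactant and the product of this step, and what is new in the product? The ring of atoms in which the bonds change, at the saddle point of `C[C:4](=O)[C:3](=O)[C:2](C)=[CH2:1]>>C[C:4](=O)[C:2]1(C)[C:3](=O)[CH2:1]1`, has four members: C1, C2, C4 and C3. The class of this step gathers steps that start from one molecule, drawn from a public data set and recomputed at one level, in each of which, as here, two carbon-carbon bonds form, a carbon-carbon bond breaks and a carbon-carbon double bond becomes a single bond. In the steps of one class the same bonds change and the same ones share an atom; the members have at most 10 non-hydrogen atoms. The reactant is an open chain of carbon atoms with two adjacent ketone groups. Their carbonyl carbons, C3 and C4, are bonded to each other. C4 carries a methyl group besides its oxygen. C3 is also bonded to C2, an alkene carbon with a methyl group of its own, and C2 is doubly bonded to C1, the methylene end of the chain. Between reactant and product, C3-C1 forms, joining the carbonyl carbon C3 to the methylene end. C4-C2 forms, joining the other carbonyl carbon to the alkene carbon next to C3. C3-C4 breaks, which parts the two carbonyl carbons. C2-C1 drops to a single bond. The product is a cyclopropanone: its new three-membered ring consists of C1, C2 and C3. In that ring C3 is the ketone carbon, C1 is a methylene group, and C2 bears a methyl group and an acetyl group, whose carbonyl carbon is C4. In this class one molecule passes through the saddle point; level, geometries and harmonic frequencies: B3LYP-D3(BJ)/def2-SVP, gas phase; both barriers count from the minimum at the reactant end of the path. Vibrations keep half a quantum each even at absolute zero: the zero-point energy; its change on the way to the saddle point goes into the barrier. In electronic energy the barrier is 82.6 kcal/mol, with zero-point energy 79.7 kcal/mol: this step's correction comes to -2.9 kcal/mol. -2.0 kcal/mol is the median correction over 257 of the class's steps, and -3.1 kcal/mol to -1.3 kcal/mol holds four in five of them; the step told here lies inside that range. On a further step of the class take 2.0 kcal/mol off the electronic barrier and keep a margin of 1.1 kcal/mol: that held in at least four of five counted steps. Here: 80.6 kcal/mol with the median correction, 79.7 kcal/mol by the calculation: 0.9 kcal/mol apart, inside the margin.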